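A: On the left of `O=[N+]([O-])[C@@H:9]([CH2:5][CH:3]=[CH2:6])[CH:2]=[CH2:1]>>O=[N+]([O-])/[CH:9]=[CH:2]/[CH2:1][CH2:6][CH:3]=[CH2:5]`, C9 carries four different groups: the nitro group, a hydrogen, a vinyl group made of C2 and C1, and an allyl group made of C5, C3 and C6.

B: So C9 is a stereocentre, and both alkene arms meet there. What does the chain through the reacting carbons look like?

A: Read it from one end: C1, C2, C9, C5, C3, C6. The double bonds are C2-C1 and C6-C3, and C9 and C5 are the two saturated carbons between them.

B: A diene with two saturated carbons in the middle, then. The nitro group stands on one of those two carbons, and C5 is a methylene. What has the right-hand side done with them?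

A: There C9 is an alkene carbon bearing the nitro group and one hydrogen, joined to C2 by a double bond drawn trans. C1 and C6 are methylene carbons bonded to each other, and C3 and C5 make up a terminal vinyl group.

B: So C6-C1 forms and C5-C9 breaks. Which double bonds change?

A: C3-C5 rises to a double bond and C9-C2 rises to a double bond. C6-C3 drops to a single bond and C2-C1 drops to a single bond.

B: That is a Cope rearrangement: one bond made, one broken, each double bond shifted along the chain. The nitro group starts on a saturated carbon and ends on an alkene carbon, and both drawn molecules are open chains.

A: At the saddle point the six reacting atoms form a ring, and its shape is a boat.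

B: Each number in a solvent rests on single points at the gas-phase geometries, in electronic energy at B3LYP-D3(BJ)/def2-SVP, and is set against the gas phase; the barrier is counted from the minimum at the reactant end of the path; up to 0.5 kcal/mol counts as about the same.

A: The calculation finds a barrier of 37.1 kcal/mol in the gas phase for this step.

B: The conductor-like model lowers the barrier by 1.6 kcal/mol in acetonitrile and lowers it by 0.8 kcal/mol in toluene.

A: SMD lowers the barrier by 1.6 kcal/mol in acetonitrile and lowers it by 0.9 kcal/mol in toluene.

B: The conductor-like model and SMD lie within 0.5 kcal/mol of each other in the barrier, for each solvent.

A: The charges are IAO charges.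

B: The labelled atoms are the carbons of the chain as drawn, C1, C2, C9, C5, C3 and C6, with the nitro group on C9; at them C6-C1 forms, C5-C9 breaks, C3-C5 and C9-C2 rise to double bonds, and C6-C3 and C2-C1 drop to single bonds.

A: The labelled atoms bear about as much charge, whatever its sign, at the transition state as at the reactant end of the path. Of every 100 steps computed alike whose labelled atoms bear about as much charge, signs aside, at the transition state, acetonitrile in the conductor-like model lowers the barrier in 51, leaves it about the same in 33 and raises it in 16: this step is one of the 51 with the lower barrier; in SMD acetonitrile lowers this step's barrier. For steps of this kind the more reliable ωB97M-V/def2-TZVP puts the gas-phase barrier about 7 kcal/mol higher than B3LYP-D3(BJ)/def2-SVP does, which would make it about 44 kcal/mol for this step.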